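`FC(F)(F)[C:9]([CH:6]=[C:5]=[O:4])=[O:2].Cl[C:3]#[CH:7]`

A trifluoromethyl group sits on the carbonyl carbon C9 of `FC(F)(F)[C:9]([CH:6]=[C:5]=[O:4])=[O:2]`, next to the reacting oxygen O2, and a chlorine sits on the reacting alkyne carbon C3 of `Cl[C:3]#[CH:7]`, whose other alkyne carbon, C7, bears a hydrogen. The product side holds one molecule, `FC(F)(F)[c:9]1[cH:6][c:5](=[O:4])[c:3](Cl)[cH:7][o:2]1`. The step drawn here, read from left to right, is a [4+2] cycloaddition of an alpha-oxoketene with an alkyne to a 4H-pyran-4-one. The alpha-oxoketene carries a ketone and a ketene in one chain, and its two reacting ends are the carbonyl oxygen O2 and the central ketene carbon C5. The alkyne partner is chloroethyne, and each of its two carbons takes up one new bond. Two bonds form: O2-C7 joins the carbonyl oxygen to the hydrogen-bearing alkyne carbon, and C5-C3 joins the ketene carbon to the chlorine-bearing alkyne carbon. No connection between two atoms is lost; what is gone are the extra bonds of multiple bonds. O2-C9 drops to a single bond, and C6-C5 drops to a single bond. The triple bond C7-C3 becomes a double bond. C9-C6 rises to a double bond. The product is a single six-membered ring with O2 as its ring oxygen, and in this ring C9 bears the trifluoromethyl group while C3 bears the chlorine. Both reaction energies are differences between the separate, relaxed molecules of the two sides, product side less reactant side; in this class two molecules become one; a single level serves throughout, B3LYP-D3(BJ)/def2-SVP in the gas phase, for geometries and harmonic frequencies too; each species counts as an ideal gas at 1 atm, 298.15 K. The electronic reaction energy of this step, -65.8 kcal/mol, becomes -47.6 kcal/mol in free energy: the correction amounts to +18.2 kcal/mol. +14.6 kcal/mol is the entropy term by itself: two freely moving molecules have become one, which trades translation and rotation for vibration; zero-point energy and thermal enthalpy make up the other +3.6 kcal/mol of the correction. Taking every class together, over 22,021 computed steps in which two molecules become one, none larger than 28 non-hydrogen atoms, +18.1 kcal/mol is the median correction, and from +16.1 kcal/mol to +19.7 kcal/mol lie four in five; for a step whose class is not counted, that gives: electronic reaction energy plus 18.1 kcal/mol, margin 2.0 kcal/mol. That count is mostly of cycloadditions, though, and a whole class of any kind can lie outside its margin, often at about 15 kcal/mol. Counting this class alone, 277 steps give a median correction of +18.8 kcal/mol, four in five between +17.5 kcal/mol and +20.1 kcal/mol; this step's own correction lies inside that range. For a further step of the class: add 18.8 kcal/mol to its electronic reaction energy to obtain the one in free energy; margin 1.3 kcal/mol (how far that range reaches from its median); both margins are on the correction between the two kinds of energy, neither on the level's own error. Worked on this step, the rule by the count of molecules gives -47.7 kcal/mol; computed: -47.6 kcal/mol; 0.1 kcal/mol apart, inside the count's margin of 2.0 kcal/mol. With the class known, -65.8 kcal/mol plus 18.8 kcal/mol comes to -47.0 kcal/mol, which leaves 0.6 kcal/mol to the computed -47.6 kcal/mol, inside the class's margin of 1.3 kcal/mol; of the two the rule by the count of molecules lands nearer.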